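`[CH3:7][OH:4].CC(C)(Br)[CH:3]=[O:5]`

H7-C3 and H4-O5 have to be made, and H7-C7 and O4-H4 have to be broken, in `[CH3:7][OH:4].CC(C)(Br)[CH:3]=[O:5]>>[CH2:7]=[O:4].CC(C)(Br)[CH2:3][OH:5]`. The step drawn here, read from left to right, is an uncatalysed transfer of two hydrogens from an alcohol to a carbonyl group. The alcohol is methanol: C7 bears H7 and two further hydrogens, and O4 bears H4. The carbonyl partner is an aldehyde, in which C3 bears one hydrogen and a double bond to O5. The carbon next to C3 bears a bromine atom and two methyl groups. The two hydrogens lost by methanol stand on neighbouring atoms, C7 and O4, and the two atoms that take them up, C3 and O5, are neighbours as well. C7-O4 rises to a double bond in the product formaldehyde, and C3-O5 drops to a single bond in the product alcohol, where C3 now bears the former H7 and O5 bears the former H4. B3LYP-D3(BJ)/def2-SVP, gas phase, for energies, geometries and harmonic frequencies alike; in this class two molecules meet at the saddle point, and both barriers count from the separated molecules. At absolute zero the vibrations still hold energy, the zero-point energy; its change up to the saddle point corrects the electronic barrier. The electronic barrier of this step, 20.3 kcal/mol, becomes 18.1 kcal/mol with zero-point energy: the correction amounts to -2.2 kcal/mol. Four in five of 131 counted steps of the class show a correction from -2.9 kcal/mol to -2.0 kcal/mol, median -2.4 kcal/mol; this step's correction lies inside that range. With only the electronic barrier of a further step in hand: take off 2.4 kcal/mol, keep 0.5 kcal/mol as margin; at least four of five counted steps lay inside. For this step the median correction gives 17.9 kcal/mol, the computed barrier 18.1 kcal/mol: a gap of 0.2 kcal/mol, inside the margin. On the same geometries the more reliable ωB97M-V/def2-TZVP gives this step an electronic barrier of 28.7 kcal/mol.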